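Question: how high is the barrier of the step `COC(=O)C[C:1]1=[C:7](C)[CH2:8]N(C)[CH2:4]1>>COC(=O)C[c:1]1[c:7](C)[cH:8]n(C)[cH:4]1.[H][H]`, how long are the changing bonds at its transition state, and where on the path does that transition state stand?

The forecaster could see the structures, the bonds that change, the level and the medium; it could see no number from the calculation. On the left stands a five-membered ring made of C1, C7, C8, the nitrogen and C4. C1 and C7 share the ring double bond. C7 bears a methyl group, and C1 bears a methylene group that leads to the methyl ester. The nitrogen bears a methyl group and lies between C8 and C4. Each of those two carbons carries two hydrogens, and H8 on C8 and H4 on C4 are the two that leave. On the right the same five ring atoms form an aromatic ring, and a hydrogen molecule stands apart. As drawn, H8-C8 and C4-H4 break and H8-H4 forms in the same step.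

As drawn, from left to right, this step is a loss of dihydrogen from a five-membered ring (a 1,4-elimination across the ring).

The forecaster reasoned that the step would pay for two strong carbon-hydrogen bonds with one new bond and with a ring stabilisation that would arrive in full only late. The forecaster judged the groups on C1 and C7 to be spectators. It thought the ring nitrogen with its methyl group would help a little by stabilising the developing ring. The forecaster inferred a value for the barrier from these arguments. It pictured the transition state as roughly symmetric in the two carbon-hydrogen bonds. Each of these bonds should be clearly stretched at that point. The forming H8-H4 bond should already be near its final length but still a bit longer than in the free molecule. The forecaster concluded that the overall energy change would be close to neutral, so the transition state should be central.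

The answer starts from the geometry. At the outset the ring holds an H8-C8 distance of 1.12 Å at the reactant end of the path, beside a C4-H4 distance of 1.12 Å. The departing molecule ends with an H8-H4 distance of 0.76 Å at the product end of the path. The saddle point on the path has a single imaginary frequency of 1620i cm-1. In that motion, H8-H4 makes up 59% of the stretching of the three forming and breaking bonds in the imaginary mode, while H8-C8 makes up 21% of the stretching of the three forming and breaking bonds in the imaginary mode and C4-H4 makes up 20% of the stretching of the three forming and breaking bonds in the imaginary mode.

The new bond comes next: the optimised structure of the transition state has an H8-H4 distance of 1.12 Å at the transition state, and the forecast of 1.03 Å for H8-H4 was 0.09 Å too short, which counts as a hit. The breaking bond on C4 stands with a C4-H4 distance of 1.51 Å. The forecast of 1.45 Å for C4-H4 was 0.06 Å too short, which counts as a hit. Its counterpart on C8 comes with an H8-C8 distance of 1.50 Å.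

Lengths alone leave open how far each bond has come, and a second measure is needed: the bond orders are of Wiberg's kind, in the IAO basis and the charges are IAO charges, at B3LYP-D3(BJ)/def2-SVP. The transition state carries an H8-H4 bond order of 0.40 at the transition state, with an H8-C8 bond order of 0.48 and a C4-H4 bond order of 0.48. Inside the ring, the same structure has a C8-C7 bond order of 1.19, a C1-C4 bond order of 1.19 and a C7-C1 bond order of 1.59. The two leaving hydrogens begin with 0.09 e on H8 at the reactant end of the path and 0.10 e on H4. At the transition state they carry -0.03 e on H8 at the transition state and -0.03 e on H4. The carbons that hold them begin with -0.13 e on C8 at the reactant end of the path and -0.13 e on C4, and at the transition state they carry -0.09 e on C8 at the transition state and -0.09 e on C4. The bonds reach that point with a synchronicity of 0.94 at the transition state. On average the three forming and breaking bonds stand at 45% of their change in bond order at the transition state. As for where the transition state stands on the path, the blind forecast that the transition state would be central holds: this is a central transition state. Along the path the bonds change in one stage, and along the path H8-C8 and C4-H4 change together.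

The remaining question is the energy of the step. What follows is electronic energy at ωB97M-V/def2-TZVP on geometries from B3LYP-D3(BJ)/def2-SVP in the gas phase, with each barrier counted from the reactant at its lowest located minimum, wherever nothing else is named. For the step as a whole, the calculation has a reaction energy that comes to 8.2 kcal/mol between the separate, relaxed molecules of the two sides, in electronic energy at ωB97M-V/def2-TZVP//B3LYP-D3(BJ)/def2-SVP in the gas phase. In electronic energy at this level, the step is more uphill than the forecaster's guess of close to neutral. At B3LYP-D3(BJ)/def2-SVP, in electronic energy, the SMD (solvation model based on density) continuum model of acetonitrile in place of the gas phase lowers the barrier, counted from the reactant at its lowest located minimum, by 1.3 kcal/mol. At B3LYP-D3(BJ)/def2-SVP, in electronic energy, the SMD (solvation model based on density) continuum model of toluene in place of the gas phase moves the barrier, counted from the reactant at its lowest located minimum, by 0.5 kcal/mol: the two values count as about the same. With the saddle point and the minima on both sides kept as optimised at B3LYP-D3(BJ)/def2-SVP, the barrier in electronic energy above the reactant at its lowest located minimum in the gas phase comes to 46.1 kcal/mol at B3LYP-D3(BJ)/def2-SVP, 49.0 kcal/mol at B3LYP-D3(BJ)/6-31G(d), 49.7 kcal/mol at M06-2X/6-311+G(d,p), 50.3 kcal/mol at ωB97X-D/6-311+G(d,p) and 48.5 kcal/mol at ωB97M-V/def2-TZVP. The blind forecast of 40.0 kcal/mol for the barrier in electronic energy above the reactant at its lowest located minimum at ωB97M-V/def2-TZVP//B3LYP-D3(BJ)/def2-SVP in the gas phase was 8.5 kcal/mol too low.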